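Look with me at what sits on the reacting atoms of this reaction, `O=[C:2]1[O:7][CH:9](O)[C:4]1=O>>O=[C:4]=[CH:9]O.O=[C:2]=[O:7]`: C9 carries a hydroxyl group and a hydrogen, while C2 and C4 each carry a carbonyl oxygen. In this step a carbon-carbon bond breaks, a carbon-oxygen bond breaks, a carbon-carbon single bond becomes a double bond and a carbon-oxygen single bond becomes a double bond; the steps of its class, steps that start from one molecule, taken from two public data sets and computed anew, all share this pattern of bonds between the same elements. Of a structure only the changing bonds, and which of them have an atom in common, decide on membership; 9 non-hydrogen atoms is the largest member's size.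

What are you looking at on the left? It is a single small molecule built on a four-membered ring of C2, O7, C9 and C4. Read the ring's groups and you find a lactone: C2 is a carbonyl carbon joined to the ring oxygen O7. Its neighbour C4 is a ketone carbon, bonded directly to C2. C9 bears two oxygens, O7 and the oxygen of the hydroxyl group.

Which bonds change? C2-C4 breaks and C9-O7 breaks, and you can see that these two bonds share no atom. C9-C4 rises to a double bond, and C2-O7 rises to a double bond. What is new on the right? You now have two molecules: carbon dioxide, built on C2 and O7, and a hydroxyketene, in which C4 bears two double bonds, one to its oxygen and one to C9, and C9 bears the hydroxyl group.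

The geometries come from B3LYP-D3(BJ)/def2-SVP; the barriers, electronic energies in the gas phase, count from the minimum at the reactant end of the path. 47.7 kcal/mol at M06-2X/def2-TZVP, 47.8 kcal/mol at ωB97M-V/def2-TZVP: this step's barrier moves by +0.1 kcal/mol between the two. Eight of ten of the 99 steps of its class computed alike show a move between -1.5 kcal/mol and +0.7 kcal/mol, with a median of -0.9 kcal/mol: this step lies inside that span. Here the allowance outweighs the class's median move, -0.9 kcal/mol; take the barrier at M06-2X/def2-TZVP of a next step computed alike and add the median of its class; the barrier at ωB97M-V/def2-TZVP should lie within 1.6 kcal/mol of that: the sum lay that near in eight of ten or more of the steps counted. If nothing is added, this step's barrier at M06-2X/def2-TZVP is 0.1 kcal/mol off the one at ωB97M-V/def2-TZVP; the sum with the median, 46.8 kcal/mol, is 1.0 kcal/mol off, within the allowance; here the barrier at M06-2X/def2-TZVP taken as it is lies nearer than the sum. This step is one of the 99 steps counted.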